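Student: How high is the barrier for this four-centre rearrangement, and what does its transition state look like?

Tutor: Let me begin where a forecaster who saw only the structures began. The forecaster pictured a four-centre exchange in which the imine unit adds across the amide bond. Before following that reasoning, look at the drawing yourself. The reactant is `[H]/[N:4]=[C:5](\N)C[C:6](=O)[NH:2]N` and the product is `N[C:5]1([NH:4][NH:2]N)C[C:6]1=O`. The bond C6-C5 forms, and with the methylene carbon between these two atoms a three-membered ring closes. The bond N2-N4 forms, so the product carries a chain of three nitrogens on C5. The amide bond N2-C6 breaks. The reacting atoms N4, C5, C6 and N2 make up a ring of four atoms at the transition state.

Now the reasoning. The forecaster reasoned that two well-stabilised groups would be traded for a small-ring ketone and a weak nitrogen-nitrogen bond. It reasoned that the product should therefore lie high above the reactant. From this the forecaster inferred that the transition state would be late. On the barrier, the forecaster argued that a four-centre exchange between a single bond and a π bond should be disfavoured by its orbitals. It thought that the carbon skeleton would have to bend sharply to close the small ring, and that N2 would have to give up its conjugation with the carbonyl group to reach N4. The forecaster expected no help from the two amino groups. It concluded that the barrier should lie beyond thermal reach. For the geometry, the forecaster expected C6-C5 to look like a stretched single bond. It expected N2-N4 to be somewhat longer than a finished nitrogen-nitrogen single bond.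

Then the calculation. At the saddle point it gives lengths of 1.67 Å for C6-C5 and 1.76 Å for N2-N4 and 1.59 Å for N2-C6 at the transition state. For reference, the finished ring bond is C6-C5 at 1.49 Å at the product end of the path, and beside it stands N2-N4 at 1.41 Å. To say how far each bond has come we need a yardstick: charges are IAO charges and bond orders are Wiberg bond orders in the IAO basis, at B3LYP-D3(BJ)/def2-SVP. By that yardstick C6-C5 stands at 66% of its change in bond order at the transition state, and N2-N4 stands at 65% of its change in bond order. For the amide bond, N2-C6 stands at 39% of its change in bond order. Over the whole set, on average the three forming and breaking bonds stand at 57% of their change in bond order. As for the course of the path, the path runs in one stage.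

Your question was about the height, and that needs a convention: what follows is electronic energy at ωB97M-V/def2-TZVP on geometries from B3LYP-D3(BJ)/def2-SVP in the gas phase wherever nothing else is named, with each barrier counted from the minimum at the reactant end of the path. The calculation gives a barrier of 118.2 kcal/mol in electronic energy above the minimum at the reactant end of the path at ωB97M-V/def2-TZVP//B3LYP-D3(BJ)/def2-SVP in the gas phase. For the step as a whole it gives a reaction energy of 81.3 kcal/mol in electronic energy between the minima at the two ends of the path at ωB97M-V/def2-TZVP//B3LYP-D3(BJ)/def2-SVP in the gas phase.

Now the guesses, one at a time. On the height: the blind forecast of 75.0 kcal/mol for the barrier in electronic energy above the minimum at the reactant end of the path at ωB97M-V/def2-TZVP//B3LYP-D3(BJ)/def2-SVP in the gas phase came out 43.2 kcal/mol too low. On the place of the saddle point: the blind forecast that the transition state would be late does not hold: the saddle point is central. On the ring-closing bond: the blind forecast of 1.90 Å for C6-C5 at the transition state came out 0.23 Å too long. On the nitrogen-nitrogen bond: the forecast of 1.70 Å for N2-N4 came out 0.06 Å too short, which counts as a hit.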